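`C[C:6]([CH3:10])=[CH:5][C-:2](C)[N+:4]#[C:9]c1cccc(F)c1`

The bond to be made is H10-C9 and the bond to be broken is H10-C10, in the reaction `C[C:6]([CH3:10])=[CH:5][C-:2](C)[N+:4]#[C:9]c1cccc(F)c1>>C[C:6](=[CH2:10])/[CH:5]=[C:2](C)\[N:4]=[CH:9]\c1cccc(F)c1`. As drawn, from left to right, this step is a [1,6] shift of hydrogen from a methyl group, cis to the dipole on the far carbon of the vinyl group, to the nitrile carbon of a C-vinyl nitrile ylide, giving a 2-azatriene. The reactant is a neutral molecule with two formal charges as drawn: C2 carries the negative one and N4 the positive one, and N4 is joined to C9 by a triple bond. C10 is a methyl carbon on C6, and C6 bears a further methyl group and is double-bonded to C5. C5 carries one hydrogen and is joined to C2, which bears a methyl group of its own. C9 carries a phenyl ring with fluorine meta to the point of attachment, and it has no hydrogen in the reactant. The six atoms C10, C6, C5, C2, N4 and C9 form an open chain, and H10 passes from one end of it to the other. C10 remains as a methylene end, and C10-C6 rises to a double bond. C6-C5 drops to a single bond. C5-C2 rises to a double bond. The triple bond at N4 is drawn double in the product, where C9 carries the former H10 and the aryl ring and neither formal charge remains. As drawn, C6 and N4 are cis across the double bond between C5 and C2, and H10 is cis to C2 across the double bond at N4. The barriers told here are electronic energies, all at B3LYP-D3(BJ)/def2-SVP; no structure was relaxed in a solvent model: each such model acts on the gas-phase geometries as they are; as its zero a barrier has the reactant at its lowest located minimum. The barrier of this step is 11.9 kcal/mol in a conductor-like polarizable continuum model of acetonitrile, 12.7 kcal/mol in the SMD (solvation model based on density) continuum model of acetonitrile, and the shift is +0.8 kcal/mol. With 166 steps of this class counted, the same change of model shifts the barrier by +0.6 kcal/mol in the median, and by +0.5 kcal/mol to +0.8 kcal/mol in eight of ten; this step is not one of the counted; it lies at the upper edge of that span. Turning to a further step of this class, its barrier in the conductor-like model of acetonitrile plus 0.6 kcal/mol stands for the one in the SMD model of acetonitrile, plus or minus 0.2 kcal/mol, the span's greatest distance from the median; the margin tells how well the one model's barrier can stand in for the other's, nothing on either model's accuracy. With this step's own numbers the rule reads 11.9 kcal/mol plus 0.6 kcal/mol, or 12.5 kcal/mol; computed in the SMD model of acetonitrile, the barrier is 12.7 kcal/mol; the two lie 0.2 kcal/mol apart, inside the margin; without the 0.6 kcal/mol of the rule the gap is 0.8 kcal/mol.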